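The first thought on seeing `COc1cccc(/[CH:4]=[CH:9]/[CH2:8][O:2][CH:6]=[CH2:1])c1>>COc1cccc([C@@H:4]([CH2:1][CH:6]=[O:2])[CH:9]=[CH2:8])c1` is a question: what will the methoxyphenyl ring do to this step? As drawn, from left to right, this step is a Claisen-type [3,3]-sigmatropic rearrangement of an allyl vinyl or allyl aryl ether, sulfide or amine.

The drawing settles the bookkeeping. The chain of reacting atoms runs from C4 through C9, C8, O2 and C6 to C1, and the ring stands on C4. C1-C4 forms and O2-C8 breaks. C6-O2 rises to a double bond and C1-C6 drops to a single bond. C8-C9 rises to a double bond and C9-C4 drops to a single bond. The drawing leaves three things open: how high the barrier is, how long the two changing bonds are at the transition state, and where on the path that point sits.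

The forecaster reasoned that the ring would lose its conjugation with the C4-C9 double bond as C4 pyramidalized, and that this would raise the cost of reaching the transition state. The forecaster argued that the same ring should stabilize partial radical or cationic character on C4 at a stage with the bond to C1 still long. It thought the meta methoxy group should add a little electron density. The forecaster judged that the sure cost should slightly outweigh the partial gain. A figure for the barrier was guessed from this balance. The forecaster expected the aryl group on the bond-forming carbon to make the transition state dissociative. It expected O2-C8 to be stretched a good way and C1-C4 to stay well short of its final length. The forecaster concluded that the transition state should sit near the middle of the path.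

Before any number is trusted, what does it refer to? The setting, unless another is named: electronic energy, ωB97M-V/def2-TZVP//B3LYP-D3(BJ)/def2-SVP, the gas phase, with a barrier measured from the minimum at the reactant end of the path. The charges are IAO charges and the bond orders are of Wiberg's kind, in the IAO basis, at B3LYP-D3(BJ)/def2-SVP.

Is there one crossing between the two ends, or something in between that has to be accounted for? The path has a single stage, and its saddle point has a single imaginary frequency of 404i cm-1. The reacting atoms form a ring of six atoms there, in the chair form.

How high is that saddle point? The calculation gives a barrier of 31.6 kcal/mol at ωB97M-V/def2-TZVP//B3LYP-D3(BJ)/def2-SVP in the gas phase, in electronic energy, above the minimum at the reactant end of the path. The blind forecast of 30.0 kcal/mol for the barrier in electronic energy above the minimum at the reactant end of the path at ωB97M-V/def2-TZVP//B3LYP-D3(BJ)/def2-SVP in the gas phase lies 1.6 kcal/mol under the calculated value and counts as a hit. And what separates the two ends of the step? Here the answer is a -14.6 kcal/mol reaction energy at ωB97M-V/def2-TZVP//B3LYP-D3(BJ)/def2-SVP in the gas phase, in electronic energy, between the minima at the two ends of the path.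

Next, the lengths, taking the breaking bond to begin with. The reactant has O2-C8 measuring 1.42 Å at the reactant end of the path. The optimised saddle structure has O2-C8 measuring 2.00 Å at the transition state. The forecast of 1.95 Å for O2-C8 is 0.05 Å shorter than the calculated value and counts as a hit. The forming bond ends as C1-C4 measuring 1.54 Å at the product end of the path. In the saddle structure the computed value is C1-C4 measuring 2.39 Å at the transition state. The forecast of 2.30 Å for C1-C4 is 0.09 Å shorter than the calculated value and counts as a hit.

Lengths are one measure; what do the bond orders say? The saddle point carries C1-C4 with a bond order of 0.29 and O2-C8 with a bond order of 0.37. In the vinyl part the values are C6-O2 with a bond order of 1.42 and C1-C6 with a bond order of 1.51. In the allyl part they are C8-C9 with a bond order of 1.45 and C9-C4 with a bond order of 1.45.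

What happens to the charge on the two ends of the breaking bond? The reactant has a charge of -0.33 e on O2 at the reactant end of the path and a charge of -0.04 e on C8. The saddle point has a charge of -0.42 e on O2 at the transition state and a charge of -0.14 e on C8.

Which motion carries the molecule across? O2-C8 makes up 58% of the stretching of the two forming and breaking bonds in the imaginary mode, and C1-C4 makes up 42% of the stretching of the two forming and breaking bonds in the imaginary mode.

How far has each bond come in its own change? O2-C8 stands at 60% of its change in bond order at the transition state, and C1-C4 stands at 30% of its change in bond order. The two forming and breaking bonds have made 45% of their change in bond order on average, and the calculation assigns a synchronicity of 0.67 at the transition state.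

Where, then, does the saddle point sit on the path? The blind forecast that the transition state would be central holds: the saddle point is central.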